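Start with the groups in the drawing: `c1ccc([N+:9](=[CH2:3])[O-:1])cc1.C/[CH:8]=[CH:2]\OC(F)(F)F>>C[C@@H:8]1[CH2:3][N:9](c2ccccc2)[O:1][C@@H:2]1OC(F)(F)F`. In the left-hand molecule N9 carries a phenyl ring and is bonded to both O1 and the methylene end C3. In the alkene, C8 carries a methyl group and C2 carries a trifluoromethoxy group, joined through its oxygen. Each alkene carbon has one substituent and one hydrogen, and C3 has two hydrogens. Reading across the arrow, two bonds form, C3-C8 and O1-C2, and C3-N9 and C8-C2 each drop to a single bond. The product is a five-membered ring of C3, N9, O1, C2 and C8, with the phenyl ring still on N9, the methyl group on C8 and the trifluoromethoxy group on C2, right next to the ring oxygen.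

As drawn, from left to right, this step is a 1,3-dipolar cycloaddition of a nitrone to an alkene.

The saddle point and the minima on both sides were optimised at B3LYP-D3(BJ)/def2-SVP in gas phase. At that saddle point the reacting atoms form a ring of five atoms, and the shape is endo, with the methyl group as the reference group. Every other level below is a single point on those structures. A barrier quoted to me comes with a level attached. How high is the barrier for this one saddle point? How far apart do the numbers stand from level to level?

The setting, unless another is named: electronic energy, B3LYP-D3(BJ)/def2-SVP, the gas phase, with a barrier measured from the separated molecules. The calculation puts the step at a 4.3 kcal/mol barrier at B3LYP-D3(BJ)/def2-SVP in the gas phase, in electronic energy, above the separated molecules. Now take the single points in turn. The first of them returns a 10.4 kcal/mol barrier at B3LYP-D3(BJ)/def2-TZVP//B3LYP-D3(BJ)/def2-SVP in the gas phase, in electronic energy, above the separated molecules. Next comes an 8.8 kcal/mol barrier at PBE0-D3(BJ)/def2-TZVP//B3LYP-D3(BJ)/def2-SVP in the gas phase, in electronic energy, above the separated molecules. Then comes a 9.8 kcal/mol barrier at M06-2X/6-311+G(d,p)//B3LYP-D3(BJ)/def2-SVP in the gas phase, in electronic energy, above the separated molecules. The following single point gives a 12.2 kcal/mol barrier at M06-2X/def2-TZVP//B3LYP-D3(BJ)/def2-SVP in the gas phase, in electronic energy, above the separated molecules. The last of them gives an 11.0 kcal/mol barrier at ωB97X-D/6-311+G(d,p)//B3LYP-D3(BJ)/def2-SVP in the gas phase, in electronic energy, above the separated molecules.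

Now the other end of the path, the ring on the right of the arrow. What is the reaction energy at each level? The optimisation level itself comes out with a reaction energy of -42.4 kcal/mol at B3LYP-D3(BJ)/def2-SVP in the gas phase, in electronic energy, between the separate, relaxed molecules of the two sides. The single points, in the same order, give a reaction energy of -33.7 kcal/mol at B3LYP-D3(BJ)/def2-TZVP//B3LYP-D3(BJ)/def2-SVP in the gas phase, in electronic energy, between the separate, relaxed molecules of the two sides and a reaction energy of -43.0 kcal/mol at PBE0-D3(BJ)/def2-TZVP//B3LYP-D3(BJ)/def2-SVP in the gas phase, in electronic energy, between the separate, relaxed molecules of the two sides. Then come a reaction energy of -45.5 kcal/mol at M06-2X/6-311+G(d,p)//B3LYP-D3(BJ)/def2-SVP in the gas phase, in electronic energy, between the separate, relaxed molecules of the two sides and a reaction energy of -43.0 kcal/mol at M06-2X/def2-TZVP//B3LYP-D3(BJ)/def2-SVP in the gas phase, in electronic energy, between the separate, relaxed molecules of the two sides. The last single point gives a reaction energy of -43.2 kcal/mol at ωB97X-D/6-311+G(d,p)//B3LYP-D3(BJ)/def2-SVP in the gas phase, in electronic energy, between the separate, relaxed molecules of the two sides.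

Back to the barrier, and to the question of how far each single point stands from the starting value. Take the same order once more. From B3LYP-D3(BJ)/def2-SVP to B3LYP-D3(BJ)/def2-TZVP//B3LYP-D3(BJ)/def2-SVP the barrier, counted from the separated molecules, rises by 6.1 kcal/mol; both barriers are in electronic energy in the gas phase. Next, from B3LYP-D3(BJ)/def2-SVP to PBE0-D3(BJ)/def2-TZVP//B3LYP-D3(BJ)/def2-SVP the barrier, counted from the separated molecules, rises by 4.5 kcal/mol; both barriers are in electronic energy in the gas phase. Then, from B3LYP-D3(BJ)/def2-SVP to M06-2X/6-311+G(d,p)//B3LYP-D3(BJ)/def2-SVP the barrier, counted from the separated molecules, rises by 5.5 kcal/mol; both barriers are in electronic energy in the gas phase. After that, from B3LYP-D3(BJ)/def2-SVP to M06-2X/def2-TZVP//B3LYP-D3(BJ)/def2-SVP the barrier, counted from the separated molecules, rises by 7.9 kcal/mol; both barriers are in electronic energy in the gas phase. Finally, from B3LYP-D3(BJ)/def2-SVP to ωB97X-D/6-311+G(d,p)//B3LYP-D3(BJ)/def2-SVP the barrier, counted from the separated molecules, rises by 6.7 kcal/mol; both barriers are in electronic energy in the gas phase.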